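`C[C:6](=[O:4])/[CH:5]=[CH:8]/Cl.C[CH:7]=[CH2:1]`

Notes to self on this step. Start with the drawing. C6 carries a methyl group and the carbonyl oxygen O4, C5 carries only a hydrogen and links C6 to C8, and C8 carries the chlorine. In the other partner, C7 carries the methyl group and C1 is the methylene end. As drawn: `C[C:6](=[O:4])/[CH:5]=[CH:8]/Cl.C[CH:7]=[CH2:1]>>C[C:6]1=[CH:5][C@@H:8](Cl)[C@H:7](C)[CH2:1][O:4]1`

As drawn, from left to right, this step is a hetero-Diels-Alder reaction of a heterodiene with an alkene.

C8-C7 and O4-C1 are the two bonds that form. The ring as drawn has six atoms, O4 among them. In that ring C5-C6 gains double-bond character, and C8-C5, C6-O4 and C7-C1 each drop to a single bond. The calculated path is the exo one, with methyl as the reference group.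

What would one guess from the structures? The forecaster reasoned that the heterodiene would be electron poor, with its lowest unoccupied orbital largest at C8. It reasoned that C8 would bond to C7 while positive character developed at C7 (a mistake, since bonding at C7 would leave that character on C1), and that O4 would then close onto C1. So C8-C7 should change before O4-C1. The forecaster assumed that zwitterionic character would never be stabilised enough to give a minimum, so the path should run in one stage. Propene should be a poor dienophile, and the single ketone should activate the heterodiene only modestly. The forecaster inferred a figure for the barrier from these two points. The forecaster judged that C8-C7 would stand past its midpoint at the transition state and O4-C1 short of it, and that the transition state would be central overall.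

Now the path. What follows is electronic energy at B3LYP-D3(BJ)/def2-SVP in the gas phase, with each barrier counted from the complex of the two partners, wherever nothing else is named. Bond orders are Wiberg bond orders in the IAO basis.

The pair to watch is C8-C7 and O4-C1: once 2% of the stretch of the path in which the bonds change lies behind, the electronic energy at B3LYP-D3(BJ)/def2-SVP in the gas phase has come to 10.9 kcal/mol above the complex of the two partners; C8-C7 measures 2.62 Å (bond order 0.05), O4-C1 measures 2.44 Å (0.05).

Where does the transition state lie? 50% of the stretch of the path in which the bonds change lies before the transition state. The blind forecast that the transition state would be central holds: judged by how far the bond changes have come at the transition state, 41% on average (under 40% early, over 60% late), the transition state is central; the per cent of the stretch says where it lies on the way, which is another measure.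

How high is the saddle point? The calculation gives a 31.5 kcal/mol barrier at ωB97M-V/def2-TZVP//B3LYP-D3(BJ)/def2-SVP in the gas phase, in electronic energy, above the complex of the two partners. The path itself shows a 26.0 kcal/mol barrier at B3LYP-D3(BJ)/def2-SVP in the gas phase, in electronic energy, above the complex of the two partners. The blind forecast of 26.0 kcal/mol for the barrier in electronic energy above the complex of the two partners at B3LYP-D3(BJ)/def2-SVP in the gas phase proved exactly right, which counts as a hit.

Do C8-C7 and O4-C1 change together or one after the other? C8-C7 is half changed at 54% of the stretch of the path in which the bonds change, and O4-C1 is half changed at 57% of that stretch. Concerning the sequence, the blind forecast that C8-C7 would change before O4-C1 along the path stays open: the calculation does not settle it. The forecast that the path would run in one stage holds: along the path the bonds change in one stage.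

Then back to C8-C7 and O4-C1: once 76% of the stretch of the path in which the bonds change lies behind, the electronic energy at B3LYP-D3(BJ)/def2-SVP in the gas phase has come to 12.9 kcal/mol above the complex of the two partners; C8-C7 measures 1.83 Å (bond order 0.80), O4-C1 measures 1.80 Å (0.72).

At 76% of that stretch the path is not yet at its end: the energy there lies 40.2 kcal/mol above the minimum at the product end of the path. Over the whole step there is a -27.3 kcal/mol reaction energy at B3LYP-D3(BJ)/def2-SVP in the gas phase, in electronic energy, between the minima at the two ends of the path.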